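Let us start with what stands on the board. One partner is `[CH:6]#[N+:5][NH-:4]`: a chain of three heavy atoms, C6, N5 and N4, with one hydrogen on the carbon end C6 and one on the nitrogen end N4, a formal plus on N5 and a formal minus on N4. The other partner is `CS(=O)(=O)[C:2](C)=[CH2:8]`. Its double bond runs between C2 and C8. C2 carries a methyl group and a methylsulfonyl group, and C8 is a bare methylene end with its two hydrogens.

Each end of the chain can reach either end of the double bond, so we have a fork. On the path we call substituted carbon at carbon, C6-C2 forms and N4-C8 forms, and the product is `C[C@:2]1(S(C)(=O)=O)[CH:6]=[N:5][NH:4][CH2:8]1`, with C2 bonded to C6 in the ring. On the path we call substituted carbon at nitrogen, C6-C8 forms and N4-C2 forms, and the product is `C[C@:2]1(S(C)(=O)=O)[CH2:8][CH:6]=[N:5][NH:4]1`, with C2 bonded to N4 in the ring. On both paths C2-C8 drops to a single bond, and C6-N5, drawn as a triple bond in the partner, is drawn as a double bond in the product. In either product C2 has four neighbours and no hydrogen. At the transition state of either path the reacting atoms form a ring of five atoms.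

What would one expect from these structures alone? The forecaster reasoned that the sulfonyl group would lower the empty orbital of the alkene and that the filled orbital of the dipole would carry the interaction. It reasoned that the filled orbital should be concentrated on C6 and that the empty orbital should be concentrated on C8. The forecaster expected that large would pair with large and that C6 would meet C8 while N4 would meet C2. The forecaster assumed that the carbon-carbon bond from C6 would be the tighter one at the saddle point. It judged that building that tight bond onto C2 would cost far more than letting the long bond from N4 reach it. The forecaster expected that the substituted carbon at nitrogen path would have the lower barrier, and it guessed a figure for the gap between the two paths.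

Energies are given in electronic energy at ωB97M-V/def2-TZVP//B3LYP-D3(BJ)/def2-SVP in the gas phase, unless something else is named, and a barrier is counted from the separated molecules. On the ordering of the two paths: the blind forecast that the substituted carbon at nitrogen path would have the lower barrier holds: the barrier in electronic energy above the separated molecules at ωB97M-V/def2-TZVP//B3LYP-D3(BJ)/def2-SVP in the gas phase on the substituted carbon at carbon path, 3.6 kcal/mol, is higher than that on the substituted carbon at nitrogen path, 1.6 kcal/mol. The blind forecast of 3.0 kcal/mol for the gap by which the substituted carbon at nitrogen path would lie below the other, both barriers taken in electronic energy above the separated molecules at ωB97M-V/def2-TZVP//B3LYP-D3(BJ)/def2-SVP in the gas phase, came out 1.0 kcal/mol too large, which counts as a hit.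

Now we walk along each path to its saddle point and look at the bonds being made. By bond order is meant the Wiberg bond order in the IAO basis, at B3LYP-D3(BJ)/def2-SVP. Take the substituted carbon at carbon path, with C2 joined to C6. The structure there has C6-C2 at 2.35 Å and N4-C8 at 2.29 Å at the transition state of the substituted carbon at carbon path. By these lengths, the guess that the carbon-carbon bond from C6 would be the tighter one does not hold on this path. The two forming bonds have made 25% of their change in bond order on average. We can put one number on the balance between the pair: the calculation finds a synchronicity of 0.94 at the transition state of the substituted carbon at carbon path. At the transition state of the substituted carbon at carbon path, N4-C8 and C6-C2 are about equally far along.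

Now the substituted carbon at nitrogen path, with C2 joined to N4. The optimised structure has C6-C8 at 2.26 Å and N4-C2 at 2.45 Å at the transition state of the substituted carbon at nitrogen path. The two forming bonds have made 24% of their change in bond order on average. The balance between this pair comes to a synchronicity of 0.81 at the transition state of the substituted carbon at nitrogen path.

With both saddle points on the board, we set the two paths side by side. The barrier in electronic energy above the separated molecules at ωB97M-V/def2-TZVP//B3LYP-D3(BJ)/def2-SVP in the gas phase of the substituted carbon at nitrogen path lies 2.0 kcal/mol below that of the substituted carbon at carbon path, and the substituted carbon at nitrogen path is favoured over the substituted carbon at carbon path, of the paths computed.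

What sets the two transition states apart? On the progress of the new bonds, the mean share of their change in bond order that the two forming bonds have made at the transition state of the substituted carbon at carbon path, 25%, and that at the transition state of the substituted carbon at nitrogen path, 24%, are about the same. Where do they stand along the path? The transition state is early in both paths. On the balance between the new bonds, the synchronicity at the transition state of the substituted carbon at carbon path, 0.94, is larger than that at the transition state of the substituted carbon at nitrogen path, 0.81.

Beyond the saddle points lie the two products. The reaction energy in electronic energy between the separate, relaxed molecules of the two sides at ωB97M-V/def2-TZVP//B3LYP-D3(BJ)/def2-SVP in the gas phase on the substituted carbon at carbon path, -69.2 kcal/mol, is higher than that on the substituted carbon at nitrogen path, -71.4 kcal/mol.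

One last look goes to the energies from the method that gave the geometries. The barrier in electronic energy above the separated molecules at B3LYP-D3(BJ)/def2-SVP in the gas phase on the substituted carbon at carbon path, -1.1 kcal/mol, is higher than that on the substituted carbon at nitrogen path, -3.4 kcal/mol.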